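Start with the groups as drawn, here for the fluoro member: `Br[c:1]1o[cH:5][cH:2][cH:9]1.FC[CH:4]=[O:3]>>FC[C@@H:4]1[C@H:5]2O[C@:1](Br)([CH:9]=[CH:2]2)[O:3]1`. Bromine sits on C1 of the ring `Br[c:1]1[cH:9][cH:2][cH:5]o1`. C1-O3 forms at that carbon. C5, the other carbon bonded to the ring oxygen, carries a hydrogen, and C5-C4 forms there. The aldehyde `[O:3]=[CH:4]CF` offers C4 and O3. C4-O3, C5-C2 and C9-C1 each drop to a single bond, and C2-C9 rises to a double bond.

The carbon bonded to C4 carries one fluorine in this member. In the difluoromethyl member the aldehyde is `[O:3]=[CH:4]CC(F)F`, and that same carbon carries a difluoromethyl group in place of the fluorine. The change sits next to C4, on an atom that makes no new bond itself.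

The forecaster reasoned, mistakenly, that two fluorines would pull on the carbonyl through the chain more strongly than one; here the single fluorine sits a bond closer and pulls harder. On the forecaster's premise, the pull of the two fluorines should make C4 a better target for the ring and give the difluoromethyl member the lower barrier. The forecaster expected the methylene in between to weaken this pull, though a gap should remain.

Unless something else is named, an energy here is an electronic energy at ωB97M-V/def2-TZVP on geometries from B3LYP-D3(BJ)/def2-SVP in the gas phase and a barrier is counted from the separated molecules. The members are compared by their endo transition states, and the exo ones are left out. On the order of the two members, the blind forecast that the difluoromethyl member would have the lower barrier does not hold: the barrier in electronic energy above the separated molecules at ωB97M-V/def2-TZVP//B3LYP-D3(BJ)/def2-SVP in the gas phase for the fluoro member, 20.7 kcal/mol, is lower than that for the difluoromethyl member, 24.0 kcal/mol. The blind forecast of 1.2 kcal/mol for the gap by which the difluoromethyl member would lie below the other, both barriers taken in electronic energy above the separated molecules at ωB97M-V/def2-TZVP//B3LYP-D3(BJ)/def2-SVP in the gas phase, came out 4.5 kcal/mol too large. Member against member in the calculation, the barrier in electronic energy above the separated molecules at ωB97M-V/def2-TZVP//B3LYP-D3(BJ)/def2-SVP in the gas phase of the difluoromethyl member lies 3.3 kcal/mol above that of the fluoro member.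

Now the transition states. The changed group stands next to C4, and C4 is one end of C5-C4. The other forming bond, C1-O3, starts at the carbon that carries bromine. How far has each of them come? By bond order is meant the Wiberg bond order in the IAO basis, by charge the IAO charge, at B3LYP-D3(BJ)/def2-SVP. C5-C4 is further along than C1-O3 at the transition state of the fluoro member, and C5-C4 is further along than C1-O3 at the transition state of the difluoromethyl member. Along the path, the transition state is central in both members. For the charges and the progress of the bonds, the two members are about the same in the mean share of their change in bond order that the two forming bonds have made, the charge on C5, the charge on C1, the charge on C4, the charge on O3 and the synchronicity, all at the transition state.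

The step ends at `FC[C@H]1O[C@@]2(Br)C=C[C@@H]1O2` for the fluoro member and at `FC(F)C[C@@H]1O[C@]2(Br)C=C[C@H]1O2` for the difluoromethyl member, and the reaction energy in electronic energy between the separate, relaxed molecules of the two sides at ωB97M-V/def2-TZVP//B3LYP-D3(BJ)/def2-SVP in the gas phase for the fluoro member, -2.2 kcal/mol, and that for the difluoromethyl member, -2.1 kcal/mol, are about the same. A second pair of barriers comes from the method behind the geometries: the barrier in electronic energy above the separated molecules at B3LYP-D3(BJ)/def2-SVP in the gas phase for the fluoro member, 18.7 kcal/mol, is lower than that for the difluoromethyl member, 21.4 kcal/mol.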